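`CC(C)/[CH:5]=[S+:4]/[O-:3].C[C:2](C1CC1)=[CH2:7]>>CC(C)[C@H:5]1[S:4][O:3][CH2:7][C@@:2]1(C)C1CC1`

`CC(C)/[CH:5]=[S+:4]/[O-:3].COC[C:2](C)=[CH2:7]>>COC[C@:2]1(C)[C@H:5](C(C)C)[S:4][O:3][CH2:7]1`

Taken from left to right as drawn, the one reaction is a 1,3-dipolar cycloaddition of a sulfine (a thiocarbonyl oxide) to an alkene and so is the other.

Both left-hand sides hold the same sulfine, in which C5 carries an isopropyl group and one hydrogen and is double-bonded to S4, with S4 bearing the positive formal charge and its neighbour O3 the negative one. Its partner on each left-hand side is an alkene with the double bond C2-C7: C7 is a terminal methylene carbon, and C2 carries a methyl group and one other group. Each right-hand side is a single molecule with a saturated five-membered ring, running C5, S4, O3, C7, C2 and back to C5, and it carries no formal charges. The right-hand side has two bonds that the left-hand side lacks: C5-C2 forms, and O3-C7 forms. C5-S4 drops to a single bond, and C2-C7 drops to a single bond. The one group that is changed is the other group on C2. In the cyclopropyl member it is a three-membered carbon ring, joined to C2 through one ring carbon; in the methoxymethyl member it is a methylene carbon bonded to C2 and bearing a methoxy group. On the left-hand side the group sits on the alkene carbon C2, on the right-hand side on the ring carbon C2, so on each side it stands directly on an atom whose bonds change.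

What is compared throughout is the electronic reaction energy at B3LYP-D3(BJ)/def2-SVP; right-hand side less left-hand side, taken between the separate, relaxed molecules of the two sides: that is either member's reaction energy; two reaction energies within 1.0 kcal/mol of each other are too close to call; otherwise the more negative one is named as the lower; the same structures, those optimised in the gas phase, are used in both media. Taken in the gas phase, the reaction energy is -39.8 kcal/mol in the cyclopropyl member's case and -42.3 kcal/mol in the methoxymethyl member's, so that the methoxymethyl member lies 2.5 kcal/mol lower. For the reaction energy in a conductor-like polarizable continuum model of toluene the calculation returns -38.3 kcal/mol for the cyclopropyl member and -40.5 kcal/mol for the methoxymethyl member; the difference comes to 2.2 kcal/mol, and the lower value belongs to the methoxymethyl member. The methoxymethyl member's reaction energy less the cyclopropyl member's equals the energy of an exchange on paper, in which the methoxymethyl member's reaction runs forwards and the cyclopropyl member's backwards. From the gas phase to the conductor-like model of toluene, +1.5 kcal/mol is the shift of the cyclopropyl member's reaction energy and +1.8 kcal/mol that of the methoxymethyl member's; the difference between the two changes by 0.3 kcal/mol, from -2.5 kcal/mol to -2.2 kcal/mol. In this class, where 480 pairs of 376 reactions are counted, the median sizes are 1.8 kcal/mol for the shift of a reaction energy and 0.3 kcal/mol for the change of a difference; in eight pairs out of ten the change stays at 0.5 kcal/mol or less; of 374 pairs with a lower member in the gas phase, that member is still the lower in the conductor-like model of toluene in 364, the other one in none, and the call is too close in 10; that count includes this pair. For one more pair from the class, carry the difference in the gas phase over unchanged; eight times out of ten the difference in the conductor-like model of toluene lies within 0.5 kcal/mol of that; the lower member stays the lower in 364 of 374 pairs that can be ranked; single reaction energies are shifted at least twice as much, 1.8 kcal/mol against 0.3 kcal/mol in the median; agreement between the two settings is counted; the accuracy of the continuum model is a separate matter. In this pair the difference changes by 0.3 kcal/mol, within the rule's 0.5 kcal/mol; and the methoxymethyl member keeps the lower reaction energy from the gas phase to the conductor-like model of toluene.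

How often such an estimate holds was counted on some computed cases of the class; for further cases it may hold less often.

A basis as small as def2-SVP describes oxidised sulfur poorly. B3LYP-D3(BJ)/def2-SVP puts the gas-phase reaction energies too low: on the same geometries ωB97M-V/def2-TZVP gives -31.7 kcal/mol for the cyclopropyl member and -32.8 kcal/mol for the methoxymethyl member. In toluene, by the same solvent shifts as above, they become -30.2 kcal/mol for the cyclopropyl member and -31.0 kcal/mol for the methoxymethyl member, so there the two reaction energies are too close to rank.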